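Exam question: follow the step `COC(=O)C[N+:3](=[CH2:1])[O-:4].CO[C:7](C)=[CH2:2]>>COC(=O)C[N:3]1[CH2:1][CH2:2][C@:7](C)(OC)[O:4]1` from the reactant end of its path to the product end, and say where its transition state lies and how high it stands.

Answer: at the reactant end of the path the two molecules are those drawn, `COC(=O)C[N+:3](=[CH2:1])[O-:4]` and `CO[C:7](C)=[CH2:2]`. In the nitrone, N3 carries a formal positive charge. It is double-bonded to the methylene carbon C1 and single-bonded to O4, which carries a formal negative charge, and its third substituent is a methylene group that leads to the methyl ester group. In the alkene, the methylene carbon C2 is double-bonded to C7, and C7 bears a methyl group and a methoxy group.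

As drawn, from left to right, this step is a 1,3-dipolar cycloaddition of a nitrone to an alkene.

The drawn product is `COC(=O)C[N:3]1[CH2:1][CH2:2][C@:7](C)(OC)[O:4]1`. It has a ring of five atoms, running N3, C1, C2, C7, O4, and it carries no formal charges. Two bonds form, C1-C2 and O4-C7. C1-N3 drops to a single bond, and C2-C7 drops to a single bond. C7 ends up with four single bonds, to C2, O4, the methyl group and the methoxy group. The transition state in this calculation is the exo one, with methyl as the reference group on the alkene.

Unless the sentence names something else, read every energy as electronic energy at B3LYP-D3(BJ)/def2-SVP in the gas phase and every barrier as measured from the complex of the two partners. Charges are IAO charges and bond orders are Wiberg bond orders in the IAO basis.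

How far apart do C1 and C2, and O4 and C7, stand at the opening of the stretch in which the bonds change, and what is the energy there? 1% of the way along the stretch of the path in which the bonds change, the electronic energy at B3LYP-D3(BJ)/def2-SVP in the gas phase lies 3.9 kcal/mol above the complex of the two partners; C1-C2 measures 2.73 Å (bond order 0.06), O4-C7 measures 2.67 Å (0.04).

Where on the path does the transition state lie? 40% of the stretch of the path in which the bonds change lies before the transition state.

How high does it stand? The calculation gives a barrier that comes to 11.3 kcal/mol above the complex of the two partners, in electronic energy at B3LYP-D3(BJ)/def2-SVP in the gas phase. Beside it stands a barrier that comes to 14.5 kcal/mol above the complex of the two partners, in electronic energy at ωB97M-V/def2-TZVP//B3LYP-D3(BJ)/def2-SVP in the gas phase.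

How far have the two forming bonds changed at that saddle point? At the transition state the two forming bonds stand, on average, at 33% of their change in bond order; under 40% counts as early and over 60% as late, so it is early; the per cent of the stretch measures something else, the place on the way. Along the path the bonds change in one stage.

The same two pairs, C1 with C2 and O4 with C7, are the ones to read again. 100% of the way along the stretch of the path in which the bonds change, the electronic energy at B3LYP-D3(BJ)/def2-SVP in the gas phase lies 26.2 kcal/mol below the complex of the two partners; C1-C2 measures 1.55 Å (bond order 0.98), O4-C7 measures 1.55 Å (0.84).

From the point at 100% of that stretch the energy has 4.1 kcal/mol yet to fall to the minimum at the product end of the path. For the whole step, the calculation gives a reaction energy of -30.3 kcal/mol between the minima at the two ends of the path, in electronic energy at B3LYP-D3(BJ)/def2-SVP in the gas phase.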